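`CC(C)C[C@H]1C[C@@:6]2(C)[N:2]=[N:4][C@@H:8]1[N:7]=[N:1]2`

Notes to self on this one. A methyl group sits on C6 and a hydrogen on C8, and the ring carbon next to C8 carries an isobutyl group; here is the reaction as drawn: `CC(C)C[C@H]1C[C@@:6]2(C)[N:2]=[N:4][C@@H:8]1[N:7]=[N:1]2>>CC(C)C[C@H]1C[C:6](C)=[N:2][N:4]=[CH:8]1.[N:7]#[N:1]`. The step drawn here, read from left to right, is a retro-Diels-Alder loss of dinitrogen from the bridged adduct of an azine and an alkene or allene. The left side is one molecule, `CC(C)C[C@H]1C[C@:6]2(C)[N:1]=[N:7][C@H:8]1[N:4]=[N:2]2`, with C6 and C8 as its bridgeheads. Three two-atom bridges link them: N1 with N7, N2 with N4, and a methylene joined to the isobutyl-bearing carbon. Each nitrogen bridge is drawn with a nitrogen-nitrogen double bond. The right side is two molecules. One is `C[C:6]1=[N:2][N:4]=[CH:8][C@@H](CC(C)C)C1`, a single six-membered ring with two adjacent nitrogens. The other is `[N:7]#[N:1]`, dinitrogen. N1 and N7 make up the dinitrogen, and N2 and N4 are the ring nitrogens of the product. C6-N1 breaks. N7-C8 breaks. Those are the two bonds that are gone, and no pair of atoms unconnected on the left is bonded on the right. C6-N2 rises to a double bond. C8-N4 rises to a double bond. N4-N2 drops to a single bond. N1-N7 rises to a triple bond. The two breaking bonds differ at their carbon ends as drawn: C6 has no hydrogen, C8 has one. C6 and C8 are both drawn as stereocentres on the left and carry no stereo mark on the right. Both reaction energies are taken between the separate, relaxed molecules of the two sides, the reactant side's energy being taken off the product side's; a single level serves throughout, B3LYP-D3(BJ)/def2-SVP in the gas phase, for geometries and harmonic frequencies too; the class is one in which one molecule becomes two. This step has an electronic reaction energy of -31.9 kcal/mol; with zero-point energy it stands at -36.1 kcal/mol: a correction of -4.2 kcal/mol. Splitting one molecule into two turns some vibrations into free motion; each vibration holds zero-point energy even at absolute zero, and the product side carries less of that energy. Across all classes, over 8,144 computed steps in which one molecule becomes two (none larger than 24 non-hydrogen atoms), the corrections have their median at -3.8 kcal/mol; -5.0 kcal/mol to -2.4 kcal/mol holds four in five; for any such step of a class not counted here: take 3.8 kcal/mol off its electronic reaction energy; margin 1.4 kcal/mol. Narrowed to this class (538 counted steps) the median correction is -4.1 kcal/mol and four in five fall between -4.4 kcal/mol and -3.8 kcal/mol; the step told here stands inside that range. On a further step of the class the estimate of the reaction energy with zero-point energy is its electronic reaction energy less 4.1 kcal/mol, give or take 0.3 kcal/mol (how far that range reaches from its median); such a margin covers the correction alone and says nothing of how accurate either reaction energy is. Worked on this step, the rule by the count of molecules gives -35.7 kcal/mol; computed: -36.1 kcal/mol; 0.4 kcal/mol apart, inside the count's margin of 1.4 kcal/mol. With the class's median instead, -31.9 kcal/mol less 4.1 kcal/mol makes -36.0 kcal/mol, 0.1 kcal/mol away from the computed -36.1 kcal/mol, inside the class's margin of 0.3 kcal/mol; on this step the class's rule is the closer of the two.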